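Start with a ring of five atoms, the ring in which the bonds change, and look at the step that builds it: `C/[C:2](C(=O)C(F)(F)F)=[S+:4]\[O-:1].FC(F)C[C:3]#[CH:9]>>C[C@@:2]1(C(=O)C(F)(F)F)[S:4][O:1][CH:9]=[C:3]1CC(F)F`. The step drawn here, read from left to right, is a 1,3-dipolar cycloaddition of a sulfine (a thiocarbonyl oxide) to an alkyne. This sulfine has two forms, and this step starts from the one with the larger group on carbon across from the oxygen; its barrier and reaction energy count from that form alone. Walk round the ring with me. C2, S4 and O1 come from the sulfine, C3 and C9 from the alkyne. Which bonds are new? C2-C3 forms and O1-C9 forms, and those two bonds close the ring. C2-S4 drops to a single bond, and C3-C9 goes from a triple bond to a double bond as drawn. C2 keeps its methyl group and its trifluoroacetyl group, and C3 keeps the chain that ends in two fluorines. In the calculation the transition state is s-cis: the non-reacting carbonyl group on C2 has its oxygen on the same side of its bond to C2 as the double bond C2-S4.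

Now the questions. How high is the saddle point above the two separated molecules? And is that height one number, or does it depend on the kind of energy you quote? Before any energy, fix the setting, unless another is named: electronic energy, ωB97M-V/def2-TZVP//B3LYP-D3(BJ)/def2-SVP, the gas phase, with a barrier measured from the separated molecules. In that frame the calculation gives a barrier of 25.7 kcal/mol in electronic energy above the separated molecules at ωB97M-V/def2-TZVP//B3LYP-D3(BJ)/def2-SVP in the gas phase.

What happens when the vibrations come in? Zero-point energy is the next rung, and the calculation now has a barrier of 26.7 kcal/mol in electronic energy with zero-point energy above the separated molecules at ωB97M-V/def2-TZVP//B3LYP-D3(BJ)/def2-SVP in the gas phase. What is enthalpy doing here? The enthalpy of activation is the difference in enthalpy between the saddle point and the separated molecules, the heat taken up in reaching that point at constant pressure. For this saddle point you get a barrier of 26.2 kcal/mol in enthalpy above the separated molecules at ωB97M-V/def2-TZVP//B3LYP-D3(BJ)/def2-SVP in the gas phase. The barrier, counted from the separated molecules, moves by 0.5 kcal/mol when enthalpy takes the place of electronic energy at B3LYP-D3(BJ)/def2-SVP in the gas phase: the two values count as about the same.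

And free energy? With harmonic modes the step carries a barrier of 40.4 kcal/mol in free energy (harmonic, 1 atm) above the separated molecules at ωB97M-V/def2-TZVP//B3LYP-D3(BJ)/def2-SVP in the gas phase. The barrier, counted from the separated molecules, rises by 14.7 kcal/mol when free energy (harmonic, 1 atm) takes the place of electronic energy at B3LYP-D3(BJ)/def2-SVP in the gas phase. Does the handling of the low modes make a difference? Treated after Grimme, they give a barrier of 41.2 kcal/mol in free energy (low modes after Grimme, 1 atm) above the separated molecules at ωB97M-V/def2-TZVP//B3LYP-D3(BJ)/def2-SVP in the gas phase. One choice is still open: what does the standard state do? Moved to the molar standard state, harmonic modes give a barrier of 38.5 kcal/mol in free energy (harmonic, 1 M) above the separated molecules at ωB97M-V/def2-TZVP//B3LYP-D3(BJ)/def2-SVP in the gas phase. With the Grimme treatment in that same state, the step carries a barrier of 39.3 kcal/mol in free energy (low modes after Grimme, 1 M) above the separated molecules at ωB97M-V/def2-TZVP//B3LYP-D3(BJ)/def2-SVP in the gas phase.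

Where does the step lead? It ends at `C[C@@]1(C(=O)C(F)(F)F)SOC=C1CC(F)F`, with the ring of five atoms now in the product. The path closes on a reaction energy that comes to -45.7 kcal/mol in electronic energy between the minima at the two ends of the path at ωB97M-V/def2-TZVP//B3LYP-D3(BJ)/def2-SVP in the gas phase. The same path shows a reaction energy that comes to -53.2 kcal/mol in electronic energy between the minima at the two ends of the path at B3LYP-D3(BJ)/def2-SVP in the gas phase.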